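The reactant carries an imine, a nitrogen with a methyl group and a carboxylic acid along one open chain: `[H]/N=[CH:8]\[N:2](C)[C:6](=O)[C:5](=O)O>>C[N:2]=[C:6]=O.[H]/N=[CH:8]\[C:5](=O)O`. A carbon-carbon bond forms, a carbon-carbon bond breaks, a carbon-nitrogen bond breaks and a carbon-nitrogen single bond becomes a double bond: this step and the other members of its class, steps that start from one molecule, taken from two public data sets and computed anew, share this pattern of bonds. The class takes in which changing bonds share an atom and leaves out all else in a structure; in size the members go up to 10 non-hydrogen atoms.

In `[H]/N=[CH:8]\[N:2](C)[C:6](=O)[C:5](=O)O`, N2 carries the methyl group and is bonded to two carbons, C8 and C6. C8 is the imine carbon, with one hydrogen and a double bond to a nitrogen that bears a hydrogen of its own. C6 is an amide carbonyl carbon, and its other neighbour is C5. C5 is the carbon of the carboxylic acid group, with its carbonyl oxygen and its hydroxyl group. The chain reads C8, N2, C6, C5, with C8 and C5 at its two ends and no bond between them in the reactant. C5-C8 forms, joining those two ends. C6-C5 breaks, N2-C8 breaks, and N2-C6 rises to a double bond. At the saddle point these reacting atoms make up a ring of four atoms. One molecule gives two: methyl isocyanate `C[N:2]=[C:6]=O`, in which C6 bears two double bonds, one to N2 and one to its oxygen, and `[H]/N=[CH:8]\[C:5](=O)O`, in which the imine carbon C8 now bears the carboxylic acid group through C5.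

Barriers from the minimum at the reactant end of the path, in electronic energy, in the gas phase, on geometries optimised at B3LYP-D3(BJ)/def2-SVP. This step's barrier is 80.7 kcal/mol at B3LYP-D3(BJ)/def2-SVP and 82.8 kcal/mol at ωB97M-V/def2-TZVP: it moves by +2.1 kcal/mol. The class's own record, 162 steps computed alike: a median move of +2.0 kcal/mol, eight of ten from -2.4 kcal/mol to +4.5 kcal/mol: this step lies inside that span. The class's median move, +2.0 kcal/mol, is smaller than the allowance, so it is the allowance that counts; what carries over to a next step computed alike is the barrier at B3LYP-D3(BJ)/def2-SVP plus the class's median, with an allowance of 4.4 kcal/mol, as an estimate of the barrier at ωB97M-V/def2-TZVP: it held in eight of ten or more of these steps. If nothing is added, this step's barrier at B3LYP-D3(BJ)/def2-SVP is 2.1 kcal/mol off the one at ωB97M-V/def2-TZVP; the sum with the median, 82.7 kcal/mol, is 0.1 kcal/mol off, within the allowance. This step is itself among the 162 steps counted.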